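Exam question: which bonds have to be made and broken in `C[C@@H]1[C@@H](C(=O)N(C)C)[C@H:5]2[CH:1]=[CH:2][C@@H:6]1[N:8]=[N:9]2>>C[C@@H]1[C@@H](C(=O)N(C)C)[CH:5]=[CH:1][CH:2]=[CH:6]1.[N:8]#[N:9]`, between which labelled atoms, and what does each side consist of?

The step drawn here, read from left to right, is a retro-Diels-Alder loss of dinitrogen from the bridged adduct of an azine and an alkene or allene.

Two bonds break, C6-N8 and N9-C5, and no pair of atoms that is unbonded on the left is bonded on the right. The left side is one molecule, `C[C@@H]1[C@@H](C(=O)N(C)C)[C@H:5]2[CH:1]=[CH:2][C@@H:6]1[N:8]=[N:9]2`. C5 and C6 are its bridgeheads, and three bridges of two atoms each run between them: N8 and N9 joined by a double bond, C1 and C2 joined by a double bond, and two unlabelled saturated carbons. The right side is two molecules. One is `C[C@H]1[CH:6]=[CH:2][CH:1]=[CH:5][C@@H]1C(=O)N(C)C`, a six-membered carbon ring with two double bonds. The other is `[N:8]#[N:9]`, dinitrogen, made of N8 and N9. N8-N9 rises to a triple bond. C5-C1 rises to a double bond, and C6-C2 does too. C1-C2 drops to a single bond. On the left C5 and C6 are stereocentres, each with one hydrogen; on the right each is an alkene carbon that still bears its hydrogen. Neither substituent stands on a reacting atom: the dimethylamide group sits on the unlabelled ring carbon bonded to C5, the methyl group on the one bonded to C6.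

A single level serves throughout, B3LYP-D3(BJ)/def2-SVP in the gas phase, for geometries and harmonic frequencies too; a reaction energy here is the product side's energy less the reactant side's, taken between the separate, relaxed molecules of the two sides; in this class one molecule becomes two; 298.15 K, every species an ideal gas at 1 atm. This step has an electronic reaction energy of -34.0 kcal/mol; in free energy it stands at -49.4 kcal/mol: a correction of -15.4 kcal/mol. -12.8 kcal/mol is the entropy term by itself: splitting one molecule into two trades vibration for translation and rotation; beside the entropy term stands -2.6 kcal/mol of zero-point energy and thermal enthalpy. Leaving the class aside and counting all 8,144 computed steps in which one molecule becomes two, none larger than 24 non-hydrogen atoms, the corrections centre on a median of -15.1 kcal/mol, with four in five between -17.1 kcal/mol and -13.3 kcal/mol; without a class to go by, the estimate is the electronic reaction energy less 15.1 kcal/mol, give or take 2.0 kcal/mol. The margin is too narrow for some kinds of splitting, though, which take off about 18 kcal/mol. Counting this class alone, 538 steps give a median correction of -15.3 kcal/mol, four in five between -15.8 kcal/mol and -14.9 kcal/mol; the step told here stands inside that range. To estimate the reaction energy in free energy of a further step of this class, take 15.3 kcal/mol off its electronic reaction energy and allow 0.5 kcal/mol, as far as that range reaches from the median; such a margin covers the correction alone and says nothing of how accurate either reaction energy is. This step by the coarser rule: -49.1 kcal/mol, against -49.4 kcal/mol from the calculation, a gap of 0.3 kcal/mol, inside that rule's margin of 2.0 kcal/mol. Worked with the class's median, -34.0 kcal/mol less 15.3 kcal/mol comes to -49.3 kcal/mol, 0.1 kcal/mol from the computed -49.4 kcal/mol, inside the class's margin of 0.5 kcal/mol; here the class's rule comes nearer.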